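`C=CC[N+:4](=[CH2:1])[O-:9].CN(C)C(=O)[CH:2]=[CH2:6]`

What does the group on C2 do to the barrier when a nitrone adds across a terminal alkene? In both reactions the nitrone `C=CC[N+:4](=[CH2:1])[O-:9]` carries an allyl group on N4, with the methylene end C1 and the oxygen O9 as its two reacting ends. One alkene is `[CH2:6]=[CH:2]C(=O)N(C)C`, with a dimethylcarbamoyl group on C2, and the other is `[CH2:6]=[CH:2]C1CCC1`, with a cyclobutyl group on C2. In each alkene C6 is a bare methylene end. As drawn, the two reactions are `C=CC[N+:4](=[CH2:1])[O-:9].CN(C)C(=O)[CH:2]=[CH2:6]>>C=CC[N:4]1[CH2:1][CH2:6][C@H:2](C(=O)N(C)C)[O:9]1` and `C=CC[N+:4](=[CH2:1])[O-:9].C1CC([CH:2]=[CH2:6])C1>>C=CC[N:4]1[CH2:1][CH2:6][C@@H:2](C2CCC2)[O:9]1`. C1-C6 and O9-C2 form, so a ring of five atoms closes through N4, C1, C6, C2 and O9. The group that varies stands on C2, an atom that gains a bond.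

From the structures one would expect the cyclobutyl group to act as an ordinary alkyl substituent, and the alkene should then behave like an unactivated hydrocarbon partner. The forecaster reasoned that the dimethylcarbamoyl group would pull density out of the alkene and lower its empty orbital; that would strengthen the interaction with the nitrone. The forecaster expected the dimethylcarbamoyl member to have the lower barrier and guessed the size of the gap. Unless something else is named, barriers are counted from the separated molecules and given in electronic energy, in the gas phase, at ωB97M-V/def2-TZVP//B3LYP-D3(BJ)/def2-SVP. The blind forecast that the dimethylcarbamoyl member would have the lower barrier holds: the barrier in electronic energy above the separated molecules at ωB97M-V/def2-TZVP//B3LYP-D3(BJ)/def2-SVP in the gas phase for the dimethylcarbamoyl member, 4.9 kcal/mol, is lower than that for the cyclobutyl member, 10.2 kcal/mol. Concerning the size of the gap, the blind forecast of 2.0 kcal/mol for the gap by which the dimethylcarbamoyl member would lie below the other, both barriers taken in electronic energy above the separated molecules at ωB97M-V/def2-TZVP//B3LYP-D3(BJ)/def2-SVP in the gas phase, came out 3.3 kcal/mol too small.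

In the calculation, the barrier in electronic energy above the separated molecules at ωB97M-V/def2-TZVP//B3LYP-D3(BJ)/def2-SVP in the gas phase of the cyclobutyl member lies 5.3 kcal/mol above that of the dimethylcarbamoyl member. Beside it stands a second pair: the barrier in electronic energy above the separated molecules at B3LYP-D3(BJ)/def2-SVP in the gas phase for the cyclobutyl member, 5.0 kcal/mol, is higher than that for the dimethylcarbamoyl member, -1.0 kcal/mol.

The transition states come next. The dimethylcarbamoyl member's is exo, with the amide carbonyl group s-cis to the reacting C2-C6 double bond, and the cyclobutyl member's is exo. By bond order is meant the Wiberg bond order in the IAO basis, by charge the IAO charge, at B3LYP-D3(BJ)/def2-SVP. The transition state is early in both members.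

The group stands on C2. The next bond to ask about is O9-C2. O9-C2 at the transition state of the dimethylcarbamoyl member, 2.27 Å, is longer than that bond at the transition state of the cyclobutyl member, 2.20 Å. The other new bond closes at the methylene end of each alkene: C1-C6 at the transition state of the dimethylcarbamoyl member, 2.06 Å, is shorter than that bond at the transition state of the cyclobutyl member, 2.16 Å. The step ends in the ring products `C=CCN1CC[C@H](C(=O)N(C)C)O1` and `C=CCN1CC[C@@H](C2CCC2)O1`, and the reaction energy in electronic energy between the separate, relaxed molecules of the two sides at ωB97M-V/def2-TZVP//B3LYP-D3(BJ)/def2-SVP in the gas phase for the dimethylcarbamoyl member, -36.8 kcal/mol, and that for the cyclobutyl member, -37.4 kcal/mol, are about the same.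

On the nitrone side, the two members are about the same in the charge on C1 and the charge on O9, all at the transition state. What differs sits on the alkene carbons. At C2, the carbon that bears the group, the charge on C2 at the transition state of the cyclobutyl member, -0.07 e, is more positive than that at the transition state of the dimethylcarbamoyl member, -0.16 e. At the methylene end, the charge on C6 at the transition state of the dimethylcarbamoyl member, -0.28 e, is more positive than that at the transition state of the cyclobutyl member, -0.32 e.

Does the charge on C6 at the transition state go along with the barrier?

In this pair the lower barrier in electronic energy above the separated molecules at ωB97M-V/def2-TZVP//B3LYP-D3(BJ)/def2-SVP in the gas phase goes with the less negative charge on C6 at the transition state.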